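Which bonds does the step `CS[C:6]([O:3][CH2:9][CH:2]=[C:7](C)C)=[S:8]>>CS[C:6](=[O:3])[S:8][C:7](C)(C)[CH:2]=[CH2:9]` make and break, and what does it come to between its two sides? As drawn, from left to right, this step is a [3,3] rearrangement of an O-allylic thiono compound to the S-allylic thiolo compound, drawn as one step.

In the reactant `CS[C:6](=[S:8])[O:3][CH2:9][CH:2]=[C:7](C)C`, C6 is a thiocarbonyl carbon that carries a methylthio group, with S8 double-bonded to it and O3 single-bonded to it. O3 is joined to the allylic chain at the chain's methylene carbon C9; C9 is bonded to C2, and C2 is double-bonded to C7, which carries two methyl groups. The product `[CH2:9]=[CH:2][C:7](C)(C)[S:8][C:6](=[O:3])SC` is an isomer of the reactant: a carbonyl compound with two sulfur atoms on the carbonyl carbon C6, and with a terminal vinyl group, made up of C2 and C9, on the tertiary carbon C7. The new bond on the product side is S8-C7, which joins the sulfur of the thiocarbonyl group to the alkene carbon that carries the two methyl groups. The bond that is gone is O3-C9, which held the chain on the oxygen through its methylene carbon. In the same step, C6-O3 rises to a double bond and S8-C6 drops to a single bond. C9-C2 rises to a double bond, and C2-C7 drops to a single bond.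

Everything here is at B3LYP-D3(BJ)/def2-SVP in the gas phase, the geometries and harmonic frequencies too; both reaction energies are differences between the reactant and the product, each at its lowest located minimum, product side less reactant side; the class is one in which one molecule becomes another; 298.15 K, every species an ideal gas at 1 atm. This step's reaction energy: -7.9 kcal/mol in electronic energy, -8.9 kcal/mol in free energy; the correction is -1.0 kcal/mol. By itself the entropy term is -0.2 kcal/mol: no molecule is gained or lost, so little free motion is traded for vibration or back; beside the entropy term stands -0.8 kcal/mol of zero-point energy and thermal enthalpy. For the 14,077 computed steps of whatever class in which one molecule becomes another, the largest with 26 non-hydrogen atoms, the middle one of the corrections is 0.0 kcal/mol; four in five stay between -1.7 kcal/mol and +2.8 kcal/mol; for any such step of a class not counted here the electronic reaction energy stands as the estimate; margin 2.8 kcal/mol. Counting this class alone, 344 steps give a median correction of -1.0 kcal/mol, four in five between -1.8 kcal/mol and -0.2 kcal/mol; this step's own correction lies inside that range. The finer rule puts the reaction energy in free energy of a further step of the class at its electronic reaction energy less 1.0 kcal/mol, margin 0.8 kcal/mol, that range's farthest reach from its median; neither margin says how accurate a reaction energy is at this level: each measures the spread of the correction. Here the rule by the count of molecules leaves -7.9 kcal/mol as it stands, and the calculation gives -8.9 kcal/mol: a gap of 1.0 kcal/mol, inside that rule's margin of 2.8 kcal/mol. The class's rule on this step: -7.9 kcal/mol less 1.0 kcal/mol gives -8.9 kcal/mol, which is the computed value to the tenth; of the two the class's rule lands nearer.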